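`O=[S:5]1(=O)[CH2:3][CH:4]=[C:8](c2ncco2)[C@@H:6]1c1ccccc1`

A: Both molecules are five-membered cyclic sulfones. S5 is bonded to C3, a methylene carbon, and to C6, which carries a phenyl group. C4 and C8 share the ring double bond. The one varied group sits on C8: oxazol-2-yl in one member, cyclopropyl in the other.

B: Does that group stand on a carbon that loses a bond to sulfur?

A: It stands next to one. C8 is joined to C6, and C4 stands between C8 and C3. C8 itself holds no bond to S5.

B: What has to change in the step?

A: For the oxazol-2-yl member the step is `O=[S:5]1(=O)[CH2:3][CH:4]=[C:8](c2ncco2)[C@@H:6]1c1ccccc1>>O=[S:5]=O.c1ccc(/[CH:6]=[C:8](/c2ncco2)[CH:4]=[CH2:3])cc1`. C3-S5 and C6-S5 break, and sulfur dioxide leaves. C4-C8 drops to a single bond, while C3-C4 and C8-C6 each rise to a double bond. The cyclopropyl member changes the same bonds.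

B: Before any energy, what should the varied group do?

A: The forecaster reasoned that the pi density of the ring double bond would spread over four carbons as sulfur dioxide departs. The forecaster thought that the planar oxazol-2-yl ring could accept that density and should favour the forming diene over the reactant alkene. A cyclopropyl group was thought to help reactant and transition state about equally. The forecaster concluded that the oxazol-2-yl member would have the lower barrier, and it guessed a figure for the gap. The level is ωB97M-V/def2-TZVP//B3LYP-D3(BJ)/def2-SVP in the gas phase and the energies are given in electronic energy, unless something else is named; a barrier is counted from the reactant at its lowest located minimum. The blind forecast that the oxazol-2-yl member would have the lower barrier holds: the barrier in electronic energy above the reactant at its lowest located minimum at ωB97M-V/def2-TZVP//B3LYP-D3(BJ)/def2-SVP in the gas phase for the oxazol-2-yl member, 34.0 kcal/mol, is lower than that for the cyclopropyl member, 35.7 kcal/mol. As for the gap itself, the blind forecast of 1.5 kcal/mol for the gap by which the oxazol-2-yl member would lie below the other, both barriers taken in electronic energy above the reactant at its lowest located minimum at ωB97M-V/def2-TZVP//B3LYP-D3(BJ)/def2-SVP in the gas phase, came out 0.2 kcal/mol too small, which counts as a hit. Set side by side, the barrier in electronic energy above the reactant at its lowest located minimum at ωB97M-V/def2-TZVP//B3LYP-D3(BJ)/def2-SVP in the gas phase of the cyclopropyl member lies 1.7 kcal/mol above that of the oxazol-2-yl member.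

B: The group sits next to C6. What does C6-S5 look like at the saddle point?

A: C6-S5 at the transition state of the oxazol-2-yl member, 2.29 Å, is longer than that bond at the transition state of the cyclopropyl member, 2.23 Å.

B: And the other breaking bond?

A: C3-S5 at the transition state of the oxazol-2-yl member, 2.39 Å, is shorter than that bond at the transition state of the cyclopropyl member, 2.43 Å.

B: Now each member on its own.

A: C3-S5 at the transition state of the oxazol-2-yl member, 2.39 Å, is longer than C6-S5, 2.29 Å, and C6-S5 at the transition state of the cyclopropyl member, 2.23 Å, is shorter than C3-S5, 2.43 Å.

B: Where on the path do these saddle points stand?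

A: The transition state is central in both members.

B: What charge sits on C6, the carbon with the phenyl group?

A: Charges are IAO charges and bond orders are Wiberg bond orders in the IAO basis, at B3LYP-D3(BJ)/def2-SVP. The charge on C6 at the transition state of the cyclopropyl member, -0.21 e, is more negative than that at the transition state of the oxazol-2-yl member, -0.17 e. The two members are about the same in the charge on C3 and the charge on S5, all at the transition state.

B: Where does the step end?

A: The reaction energy in electronic energy between the separate, relaxed molecules of the two sides at ωB97M-V/def2-TZVP//B3LYP-D3(BJ)/def2-SVP in the gas phase for the oxazol-2-yl member, 18.6 kcal/mol, and that for the cyclopropyl member, 19.2 kcal/mol, are about the same.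

B: And the barriers at the level of the geometry optimisation?

A: The barrier in electronic energy above the reactant at its lowest located minimum at B3LYP-D3(BJ)/def2-SVP in the gas phase for the oxazol-2-yl member, 19.1 kcal/mol, is lower than that for the cyclopropyl member, 20.8 kcal/mol.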